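The ring where the bonds change: in `[CH2:6]=[N+:4]=[N-:2].FC(F)(F)[N:9]=[CH2:3]>>FC(F)(F)[N:9]1[N:2]=[N:4][CH2:6][CH2:3]1` the reacting atoms at the saddle point form a ring of five, namely C6, N4, N2, N9 and C3. As drawn, from left to right, this step is a 1,3-dipolar cycloaddition of a diazo compound to an imine.

The diazo compound here is diazomethane, `[CH2:6]=[N+:4]=[N-:2]`. Its chain runs C6, N4, N2. C6 is a methylene end with two hydrogens, N4 in the middle carries the formal plus charge, and N2 at the other end carries the formal minus charge and has no further substituent. Both links of that chain are drawn double.

The imine is `[CH2:3]=[N:9]C(F)(F)F`. C3 is its methylene carbon, with two hydrogens, and it is double-bonded to N9. N9 bears the trifluoromethyl group, attached through that group's carbon, which holds three fluorines and no hydrogen. Every other position on the reacting carbons is hydrogen.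

Two bonds form. C6-C3 joins the two methylene carbons. N2-N9 joins the terminal nitrogen of the diazo compound to the imine nitrogen. So carbon pairs with carbon and nitrogen with nitrogen. C6-N4 drops to a single bond. C3-N9 drops to a single bond. N4-N2 is drawn double on both sides of the arrow. No bond breaks as drawn, and every atom of both molecules ends up in one molecule.

The product is `FC(F)(F)[N:9]1[CH2:3][CH2:6][N:4]=[N:2]1`. New in it is a ring holding an unbroken run of three nitrogens, N9, N2, N4, next to two methylene carbons. N9 now bears the trifluoromethyl group, C3 and N2, all by single bonds, and the formal charges are gone.

Counted from the separated molecules; in this class two molecules meet at the saddle point; all at B3LYP-D3(BJ)/def2-SVP in the gas phase, the geometries and harmonic frequencies too. Vibrations keep half a quantum each even at absolute zero: the zero-point energy; its change on the way to the saddle point goes into the barrier. The barrier goes from 6.0 kcal/mol in electronic energy to 8.1 kcal/mol with zero-point energy: by +2.1 kcal/mol. Four in five of 54 counted reactions of the class show a correction from +1.2 kcal/mol to +2.1 kcal/mol, median +1.7 kcal/mol. For a further reaction of the class: its electronic barrier plus 1.7 kcal/mol, margin 0.5 kcal/mol: enough in at least four of five counted reactions. For this reaction the sum is 7.7 kcal/mol, the computed barrier 8.1 kcal/mol: a gap of 0.4 kcal/mol, inside the margin.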